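`CO[C:2]([CH:9]=[CH2:8])=[CH2:7].N#Cc1cccc([CH:3]=[O:4])c1`

I start with what is drawn. In the diene, the methoxy group sits on C2. C2 carries the methylene end C7 and is joined to C9, which carries the other methylene end C8. In the aldehyde, C3 and O4 make up the carbonyl. C3 sits on a benzene ring, and a cyano group stands meta to it on that ring. The reaction as drawn is `CO[C:2]([CH:9]=[CH2:8])=[CH2:7].N#Cc1cccc([CH:3]=[O:4])c1>>CO[C:2]1=[CH:9][CH2:8][O:4][C@@H:3](c2cccc(C#N)c2)[CH2:7]1`. As drawn, from left to right, this step is a hetero-Diels-Alder reaction of a diene with a heterodienophile. I commit to the bonds: C7-C3 forms and C8-O4 forms, so a ring of six atoms closes. C2-C9 rises to a double bond, while C7-C2, C9-C8 and C3-O4 drop to single bonds.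

Before any number, I take the forecaster's reasoning. The forecaster reasoned that the cyano group would make the carbonyl a better acceptor. It reasoned that the methoxy group would add its donation and bring the barrier down. It thought the cost would come mainly from lost diene conjugation and from pressing two closed-shell molecules together. The forecaster argued that two new sigma bonds would replace a carbonyl pi bond and a carbon-carbon pi bond. It expected the strong carbonyl pi bond to limit the energy released.

I need a convention now: the level is ωB97M-V/def2-TZVP//B3LYP-D3(BJ)/def2-SVP in the gas phase, the energies are given in electronic energy and a barrier is counted from the separated molecules, unless something else is named. In the calculation, the saddle point carries a 20.3 kcal/mol barrier at ωB97M-V/def2-TZVP//B3LYP-D3(BJ)/def2-SVP in the gas phase, in electronic energy, above the separated molecules. The blind forecast of 24.0 kcal/mol for the barrier in electronic energy above the separated molecules at ωB97M-V/def2-TZVP//B3LYP-D3(BJ)/def2-SVP in the gas phase proved 3.7 kcal/mol too high.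

I go through the kinds of energy one at a time. With zero-point energy, I read a 22.0 kcal/mol barrier at ωB97M-V/def2-TZVP//B3LYP-D3(BJ)/def2-SVP in the gas phase, in electronic energy with zero-point energy, above the separated molecules. Enthalpy comes next, with a 21.3 kcal/mol barrier at ωB97M-V/def2-TZVP//B3LYP-D3(BJ)/def2-SVP in the gas phase, in enthalpy, above the separated molecules. The free energy of activation is the difference in Gibbs free energy between the saddle point and its starting state. The harmonic treatment gives a 35.3 kcal/mol barrier at ωB97M-V/def2-TZVP//B3LYP-D3(BJ)/def2-SVP in the gas phase, in free energy (harmonic, 1 atm), above the separated molecules. Treating the low modes after Grimme, I reach a 36.3 kcal/mol barrier at ωB97M-V/def2-TZVP//B3LYP-D3(BJ)/def2-SVP in the gas phase, in free energy (low modes after Grimme, 1 atm), above the separated molecules. With the other standard state, I read a 33.4 kcal/mol barrier at ωB97M-V/def2-TZVP//B3LYP-D3(BJ)/def2-SVP in the gas phase, in free energy (harmonic, 1 M), above the separated molecules and a 34.4 kcal/mol barrier at ωB97M-V/def2-TZVP//B3LYP-D3(BJ)/def2-SVP in the gas phase, in free energy (low modes after Grimme, 1 M), above the separated molecules.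

So far I have counted from the separated molecules. A second starting point gives a 25.4 kcal/mol barrier at ωB97M-V/def2-TZVP//B3LYP-D3(BJ)/def2-SVP in the gas phase, in electronic energy, above the complex of the two partners. The free-energy count with Grimme's low modes shows a 28.0 kcal/mol barrier at ωB97M-V/def2-TZVP//B3LYP-D3(BJ)/def2-SVP in the gas phase, in free energy (low modes after Grimme, 1 atm), above the complex of the two partners. How far apart do the two zeros lie? Counted from the complex of the two partners the barrier in electronic energy at B3LYP-D3(BJ)/def2-SVP in the gas phase is 6.9 kcal/mol higher than counted from the separated molecules. One caution: in a basis of this size each partner borrows the other's basis functions once the two are close, which lowers the complex and the transition state by a few kcal/mol against the separated molecules (basis-set superposition).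

Now I follow the step to its end. The path closes with a -12.3 kcal/mol reaction energy at ωB97M-V/def2-TZVP//B3LYP-D3(BJ)/def2-SVP in the gas phase, in electronic energy, between the minima at the two ends of the path. My second figure is a -9.5 kcal/mol reaction energy at B3LYP-D3(BJ)/def2-SVP in the gas phase, in electronic energy, between the minima at the two ends of the path. The separated molecules give a -26.1 kcal/mol reaction energy at ωB97M-V/def2-TZVP//B3LYP-D3(BJ)/def2-SVP in the gas phase, in electronic energy, between the separate, relaxed molecules of the two sides. The blind forecast of -17.0 kcal/mol for the reaction energy in electronic energy between the separate, relaxed molecules of the two sides at ωB97M-V/def2-TZVP//B3LYP-D3(BJ)/def2-SVP in the gas phase proved 9.1 kcal/mol too high.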